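What the forecaster had to work with was a pair of drawings and the list of bonds that change. It had no energy and no length from the calculation. It could count the atoms of the new ring and see which group sits on which atom, but the height of the barrier and the length of each bond at the top had to be reasoned out. A synthetic chemist starts the same way, with the structures on the page. The reaction as drawn is `C[C:3](C)=[CH2:6].N/[CH:9]=[N:4]\O>>C[C:3]1(C)[N:4](O)[CH:9](N)[CH2:6]1`. Partner A is `[CH2:6]=[C:3](C)C`, which bears C3 and C6, and partner B is `N/[CH:9]=[N:4]\O`, which bears N4 and C9.

Reading the drawing, C3 carries two methyl groups and C6 is a methylene end. C9 carries an amino group and N4 carries a hydroxyl group. C6-C9 forms and C3-N4 forms. C3-C6 drops to a single bond and C9-N4 drops to a single bond. The product is a four-membered ring with one nitrogen, with both methyl groups on one ring carbon and the amino group on another.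

The forecaster thought that an even addition of two double bonds across each other would be unfavorable for orbital reasons. The forecaster reasoned that the two methyl groups should let C3 carry positive charge and that C6 should be the nucleophilic end of partner A. The forecaster judged that C9 should be the electrophilic site of partner B and that N4 with its oxygen should be the nucleophilic end. It therefore expected C6-C9 to be short at the transition state and C3-N4 to be still long. The forecaster argued that closing a four-membered ring from two neutral molecules should be costly, since two pi bonds must be given up and the separated charge would go unrelieved. The forecaster pictured one bond advanced and the other lagging, and it concluded that the transition state would be central between reactants and product.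

Now to the calculated structure. The saddle point comes with a single imaginary frequency of 1072i cm-1. Along the path the bonds change in one stage, and along the path C3-N4 and C6-C9 change together. The optimised geometry has a C6-C9 distance of 2.14 Å at the transition state. The forecast of 2.02 Å for C6-C9 was 0.12 Å too short, which counts as a hit. On the nitrogen side the structure has a C3-N4 distance of 2.05 Å, and the forecast of 2.50 Å for C3-N4 was 0.45 Å too long. For scale, the path ends with a C6-C9 distance of 1.55 Å at the product end of the path and a C3-N4 distance of 1.52 Å.

Next comes the price of reaching that structure. Barriers are counted from the complex of the two partners; unless something else is named they are given in electronic energy, in the gas phase, at M06-2X/def2-TZVP//B3LYP-D3(BJ)/def2-SVP. To see how the cost divides, start from the separated molecules, where the calculation arrives at a barrier of 57.2 kcal/mol in electronic energy above the separated molecules at B3LYP-D3(BJ)/def2-SVP in the gas phase. The 18.1 kcal/mol of electronic energy to distort partner A, the 15.5 kcal/mol of electronic energy to distort partner B and the electronic interaction energy of 23.6 kcal/mol between them add up to the barrier of 57.2 kcal/mol in electronic energy above the separated molecules at B3LYP-D3(BJ)/def2-SVP in the gas phase. On the orbital side, the gap from the HOMO of partner B to the LUMO of partner A at B3LYP-D3(BJ)/def2-SVP, 6.3 eV, is smaller than the gap from the HOMO of partner A to the LUMO of partner B at B3LYP-D3(BJ)/def2-SVP, 7.8 eV. Back at the complex of the two partners, the height of the climb comes out as a barrier of 67.3 kcal/mol in electronic energy above the complex of the two partners at M06-2X/def2-TZVP//B3LYP-D3(BJ)/def2-SVP in the gas phase. The blind forecast of 39.0 kcal/mol for the barrier in electronic energy above the complex of the two partners at M06-2X/def2-TZVP//B3LYP-D3(BJ)/def2-SVP in the gas phase was 28.3 kcal/mol too low. Between the two ends of the path stands a 6.2 kcal/mol reaction energy in electronic energy between the minima at the two ends of the path at M06-2X/def2-TZVP//B3LYP-D3(BJ)/def2-SVP in the gas phase.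

The remaining question is how far the bonds have come at the saddle point. Bond orders are Wiberg bond orders in the IAO basis and charges are IAO charges, at B3LYP-D3(BJ)/def2-SVP. Between the two molecules, partner B has given up 0.04 e of charge at the transition state, and partner A has taken up 0.04 e of charge at the transition state. The two old double bonds show C3-C6 with a bond order of 1.21 at the transition state and C9-N4 with a bond order of 1.19. As for the two new bonds, the bond order of C6-C9 at the transition state, 0.35, and that of C3-N4, 0.36, are about the same. C6-C9 has covered 36% of the way to its product bond order at the transition state, and C3-N4 has covered 39% of the way to its product bond order. On average the two forming bonds stand at 37% of their change in bond order. The blind forecast that the transition state would be central does not hold: this is an early transition state.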